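How do these two molecules join into one, and how high is the climb on the way there?

Let us start with the bonds that have to be made, reading the labels in `C1C[N+:3]([O-:7])=[CH:5]C1.FC[C:9]#[CH:6]>>FC[C:9]1=[CH:6][O:7][N:3]2CCC[C@H:5]21`: C5-C9 forms and O7-C6 forms. Those are the two new bonds, and each joins an atom of one molecule to an atom of the other. The drawing also asks for changes elsewhere: C5-N3 drops to a single bond, and C9-C6 goes from a triple bond on the left to a double bond on the right.

Now take the molecules one at a time. The left-hand one, `[O-:7][N+:3]1=[CH:5]CCC1`, is a five-membered ring that contains N3 and C5 side by side. N3 bears a formal plus charge and is double-bonded to C5. Outside the ring it carries O7, which bears the formal minus charge. So O7, N3 and C5 make a chain of three atoms, and its two ends, O7 and C5, are the atoms that take up the new bonds. The partner, `[CH:6]#[C:9]CF`, is a chain of three carbons: C6 is the terminal carbon with its hydrogen, and C9 carries the fluoromethyl group. Notice how the labels pair up: C5 goes to C9, the carbon with the fluoromethyl group, and O7 goes to C6. In the product, `FCC1=CON2CCC[C@@H]12`, a new five-membered ring has closed, and it shares one bond with the old ring.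

As drawn, from left to right, this step is a 1,3-dipolar cycloaddition of a nitrone to an alkyne.

Before we walk the path, two conventions: energies are given in electronic energy at B3LYP-D3(BJ)/def2-SVP in the gas phase and a barrier is counted from the complex of the two partners, unless something else is named, and by bond order is meant the Wiberg bond order in the IAO basis.

Along the path, keep your eye on C5 and C9, and on O7 and C6. At 26% of the stretch of the path in which the bonds change, the electronic energy at B3LYP-D3(BJ)/def2-SVP in the gas phase is 12.1 kcal/mol above the complex of the two partners, with C5-C9 at 2.50 Å (bond order 0.14), O7-C6 at 2.17 Å (0.20).

Where does the transition state lie? 42% of the stretch of the path in which the bonds change lies before the transition state.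

How high does it stand? Computed, the climb comes out as a barrier of 15.0 kcal/mol in electronic energy above the complex of the two partners at B3LYP-D3(BJ)/def2-SVP in the gas phase, and beside it stands a barrier of 17.9 kcal/mol in electronic energy above the complex of the two partners at ωB97M-V/def2-TZVP//B3LYP-D3(BJ)/def2-SVP in the gas phase.

Is the transition state early or late? Early or late is judged here by the bond orders: on average the two forming bonds have come 32% of their way at the transition state (early under 40%, late over 60%), which makes it early; the place on the way, in per cent of the stretch, is a second measure.

As for the course of the bonds, along the path the bonds change in one stage.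

Look once more at C5-C9 and O7-C6. At 73% of the stretch of the path in which the bonds change, the electronic energy at B3LYP-D3(BJ)/def2-SVP in the gas phase is 4.0 kcal/mol below the complex of the two partners, with C5-C9 at 1.92 Å (bond order 0.73), O7-C6 at 1.61 Å (0.83). The path goes on beyond the point at 73% of that stretch: the energy there is still 39.4 kcal/mol above the minimum at the product end of the path. The calculation gives a reaction energy that comes to -43.4 kcal/mol in electronic energy between the minima at the two ends of the path at B3LYP-D3(BJ)/def2-SVP in the gas phase.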